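`Br[C:1]([CH2:5][O:2][CH:6]=[CH2:7])=[CH2:4]>>Br[C:1](=[CH2:5])[CH2:4][CH2:7][CH:6]=[O:2]`

`CC(C)(C)[C:1]([CH2:5][O:2][CH:6]=[CH2:7])=[CH2:4]>>CC(C)(C)[C:1](=[CH2:5])[CH2:4][CH2:7][CH:6]=[O:2]`

Taken from left to right as drawn, the one reaction is a Claisen-type [3,3]-sigmatropic rearrangement of an allyl vinyl or allyl aryl ether, sulfide or amine and so is the other.

The single change between the two structures is the group on C1: a bromine atom in the bromo member, a tert-butyl group in the tert-butyl member. The left-hand side of each reaction is an open-chain ether, in which O2 links C5 of the allyl part to C6 of the vinyl part, and C4 and C7 are the two methylene ends of the molecule. The right-hand side of each reaction is an open-chain aldehyde, with C6 as the carbonyl carbon and O2 as the carbonyl oxygen; its carbon chain runs from C1 through C4 and C7 to C6, and C5 is now the methylene end. In both reactions, C7-C4 is the new bond and O2-C5 is lost. C6-O2 and C5-C1 each rise to a double bond, while C7-C6 and C1-C4 each drop to a single bond. On both sides, the varied group stands directly on C1, an atom whose bonds change. C1 is bonded to C4, an atom of the new bond, and to C5, an atom of the lost bond.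

Structures are not part of the comparison: reactants and products are those of B3LYP-D3(BJ)/def2-SVP, and so are the harmonic frequencies; the reaction energies compared come from the single level B3LYP-D3(BJ)/def2-SVP, for the gas phase; right-hand side less left-hand side, taken between the reactant and the product, each at its lowest located minimum: that is either member's reaction energy; reaction energies are ranked with their signs, the more negative being the lower, and not ranked at 1.0 kcal/mol or less apart; free energy is meant at 298.15 K, with each molecule as an ideal gas at 1 atm.

In electronic energy, -18.6 kcal/mol is computed as the reaction energy of the bromo member, -16.2 kcal/mol as that of the tert-butyl member: the bromo member is lower in reaction energy by 2.4 kcal/mol.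

The bromo member has a reaction energy of -19.0 kcal/mol in free energy, the tert-butyl member one of -17.2 kcal/mol; the difference comes to 1.8 kcal/mol, and the lower value belongs to the bromo member.

Subtracting the bromo member's reaction energy from the tert-butyl member's gives the energy of a formal exchange: the tert-butyl member's reaction forwards, the bromo member's backwards.

Between electronic energy and free energy the shifts in reaction energy are -0.4 kcal/mol for the bromo member, -1.0 kcal/mol for the tert-butyl member; the difference was +2.4 kcal/mol and becomes +1.8 kcal/mol: a change of 0.6 kcal/mol.

The count for this class covers 1,477 pairs built from 1,515 reactions: the median sizes are 0.7 kcal/mol for the shift of a reaction energy and 0.6 kcal/mol for the change of a difference; in eight pairs out of ten the change stays at 1.2 kcal/mol or less; for the 1,083 pairs that can be ranked in electronic energy, the ranking in free energy is the same in 939, reversed in none and too close to call in 144; that count includes this pair.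

If the pair is a new one of this class, estimate the difference in free energy by the one in electronic energy; eight times out of ten the two lie within 1.2 kcal/mol; the lower member stays the lower in 939 of 1,083 pairs that can be ranked; single reaction energies are shifted more, but less than twice as much: 0.7 kcal/mol against 0.6 kcal/mol in the median; the 1.2 kcal/mol reflects how the differences scatter, not how accurate the harmonic treatment is.

This pair's own difference changes by 0.6 kcal/mol between the two settings, within the rule's 1.2 kcal/mol; the bromo member stays the lower member, in electronic energy and in free energy.

How often such an estimate holds was counted on some computed cases of the class; for further cases it may hold less often.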